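Chlorine, hydrogen and a para-fluorophenyl ring are the substituents on the reacting carbons in `Cl[C:1]([CH:9]=[C:6]=[O:3])=[O:10].Fc1ccc([C:4]#[CH:2])cc1>>Fc1ccc(-[c:4]2[c:6](=[O:3])[cH:9][c:1](Cl)[o:10][cH:2]2)cc1`. The step drawn here, read from left to right, is a [4+2] cycloaddition of an alpha-oxoketene with an alkyne to a 4H-pyran-4-one.

In `[O:3]=[C:6]=[CH:9][C:1](=[O:10])Cl`, C1 is the carbon of an acid chloride group: it carries the chlorine, is doubly bonded to O10 and is joined by a single bond to C9. C9 carries one hydrogen and is doubly bonded to C6, the ketene carbon, and C6 is doubly bonded to O3. The four atoms O10, C1, C9 and C6 form an unbranched chain with a double bond at each end and a single bond between them. In `[CH:2]#[C:4]c1ccc(F)cc1` the triple bond C2-C4 is terminal: C2 carries a hydrogen, and C4 carries the aryl ring, whose fluorine stands para to the alkyne.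

The ends of the chain are O10 and C6, the ends of the triple bond are C2 and C4, and the drawing pairs them in one way: the oxygen with the hydrogen-bearing carbon, the ketene carbon with the aryl-bearing carbon. Two bonds form, O10-C2 and C6-C4, and no bond breaks. Within the chain, O10-C1 drops to a single bond, C9-C6 drops to a single bond, and C1-C9 rises to a double bond. C2-C4, a triple bond in the alkyne, is a double bond in the product. What is new in `[O:3]=[c:6]1[cH:9][c:1](Cl)[o:10][cH:2][c:4]1-c1ccc(F)cc1` is a six-membered ring with O10 as its one heteroatom: C1 now carries the chlorine beside the ring oxygen, C6 is the ring's ketone carbon with O3, and C4 bears the aryl ring next to it.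

Both barriers count from the separated molecules, at B3LYP-D3(BJ)/def2-SVP, with geometries and harmonic frequencies of that level, as ideal gases at 298.15 K and 1 atm each; in this class two molecules meet at the saddle point. A Gibbs free energy of activation adds to the electronic barrier the changes in zero-point energy, thermal enthalpy and, times minus the temperature, entropy. The barrier goes from 20.3 kcal/mol in electronic energy to 33.1 kcal/mol in free energy: by +12.8 kcal/mol. The entropy term alone comes to +12.3 kcal/mol: at the saddle point two molecules move as one unit, and free motion has turned into vibration. Over 239 counted reactions of the class: a median of +12.7 kcal/mol, +11.4 kcal/mol to +13.9 kcal/mol for four in five; here it lies inside that range. Among these reactions a correction of +12.7 kcal/mol brought the electronic barrier to the one in free energy, within a margin of 1.3 kcal/mol, in at least four cases in five. Here: 33.0 kcal/mol by the sum, 33.1 kcal/mol by the calculation: 0.1 kcal/mol apart, inside the margin. This step's electronic barrier is better taken from ωB97M-V/def2-TZVP, which on the same geometries gives 27.4 kcal/mol.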